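`CC[C:8]([CH:4]=[CH2:5])=[CH2:6].O=C[C:2](F)=[CH2:9]`

Let's begin at the board with the reacting atoms and their neighbours: C8 carries an ethyl group, C2 carries a fluorine and a formyl group, and C9 is a bare methylene end. We draw the step as `CC[C:8]([CH:4]=[CH2:5])=[CH2:6].O=C[C:2](F)=[CH2:9]>>CC[C:8]1=[CH:4][CH2:5][C@:2](F)(C=O)[CH2:9][CH2:6]1`. Two bonds must form, C5-C2 and C6-C9, and a six-membered ring closes. C4-C8 gains double-bond character, while C5-C4, C8-C6 and C2-C9 each drop to a single bond. The step drawn here, read from left to right, is a Diels-Alder reaction. The transition state we are discussing is endo, with the formyl group s-cis to the C2-C9 double bond.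

What could we say before any calculation? The forecaster reasoned that the conjugated aldehyde would activate the C2-C9 double bond. The forecaster expected the fluorine on C2 to raise the cost of forming the C5-C2 bond. The fluorine should also weaken that activation somewhat. The forecaster inferred its figure for the electronic barrier from these effects. The forecaster expected a strongly exothermic step because two pi bonds would become two sigma bonds. The forecaster reasoned that the fluorinated quaternary carbon would temper that exothermicity slightly.

Now we need an energy on the board. The setting, unless another is named: electronic energy, ωB97M-V/def2-TZVP//B3LYP-D3(BJ)/def2-SVP, the gas phase, with a barrier measured from the separated molecules. For this saddle point, the calculation finds a barrier of 16.1 kcal/mol in electronic energy above the separated molecules at ωB97M-V/def2-TZVP//B3LYP-D3(BJ)/def2-SVP in the gas phase. The blind forecast of 22.0 kcal/mol for the barrier in electronic energy above the separated molecules at ωB97M-V/def2-TZVP//B3LYP-D3(BJ)/def2-SVP in the gas phase was 5.9 kcal/mol too high.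

Let's walk through the kinds of energy, starting from that bare electronic value. With the zero-point term, we write a barrier of 17.8 kcal/mol in electronic energy with zero-point energy above the separated molecules at ωB97M-V/def2-TZVP//B3LYP-D3(BJ)/def2-SVP in the gas phase. Moving on to enthalpy, we have a barrier of 17.1 kcal/mol in enthalpy above the separated molecules at ωB97M-V/def2-TZVP//B3LYP-D3(BJ)/def2-SVP in the gas phase. The free energy of activation is the difference in Gibbs free energy between the saddle point and the separated reactants, each taken in the chosen standard state. The harmonic treatment gives a barrier of 31.1 kcal/mol in free energy (harmonic, 1 atm) above the separated molecules at ωB97M-V/def2-TZVP//B3LYP-D3(BJ)/def2-SVP in the gas phase. Treating the low modes after Grimme, we get a barrier of 31.5 kcal/mol in free energy (low modes after Grimme, 1 atm) above the separated molecules at ωB97M-V/def2-TZVP//B3LYP-D3(BJ)/def2-SVP in the gas phase. Changing the standard state, we note a barrier of 29.2 kcal/mol in free energy (harmonic, 1 M) above the separated molecules at ωB97M-V/def2-TZVP//B3LYP-D3(BJ)/def2-SVP in the gas phase. The same change with the Grimme treatment yields a barrier of 29.6 kcal/mol in free energy (low modes after Grimme, 1 M) above the separated molecules at ωB97M-V/def2-TZVP//B3LYP-D3(BJ)/def2-SVP in the gas phase.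

Next we keep the structures as they are and change only the method. One set of structures, the saddle point and the minima on both sides as optimised at B3LYP-D3(BJ)/def2-SVP, gives a barrier in electronic energy above the separated molecules in the gas phase of 7.0 kcal/mol at B3LYP-D3(BJ)/def2-SVP, 11.1 kcal/mol at M06-2X/6-31G(d), 5.8 kcal/mol at PBE0-D3(BJ)/def2-SVP, 14.1 kcal/mol at ωB97X-D/6-311+G(d,p) and 16.1 kcal/mol at ωB97M-V/def2-TZVP. We can now set each method beside the one that made the geometries. From B3LYP-D3(BJ)/def2-SVP to M06-2X/6-31G(d)//B3LYP-D3(BJ)/def2-SVP the barrier, counted from the separated molecules, rises by 4.1 kcal/mol; both barriers are in electronic energy in the gas phase. From B3LYP-D3(BJ)/def2-SVP to PBE0-D3(BJ)/def2-SVP//B3LYP-D3(BJ)/def2-SVP the barrier, counted from the separated molecules, falls by 1.2 kcal/mol; both barriers are in electronic energy in the gas phase. From B3LYP-D3(BJ)/def2-SVP to ωB97X-D/6-311+G(d,p)//B3LYP-D3(BJ)/def2-SVP the barrier, counted from the separated molecules, rises by 7.1 kcal/mol; both barriers are in electronic energy in the gas phase.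

Where does the step lead? The geometry's own method gives a reaction energy that comes to -40.4 kcal/mol in electronic energy between the minima at the two ends of the path at B3LYP-D3(BJ)/def2-SVP in the gas phase. The path's ends also show a reaction energy that comes to -44.7 kcal/mol in electronic energy between the minima at the two ends of the path at ωB97M-V/def2-TZVP//B3LYP-D3(BJ)/def2-SVP in the gas phase. The relaxed molecules give a reaction energy that comes to -50.3 kcal/mol in electronic energy between the separate, relaxed molecules of the two sides at ωB97M-V/def2-TZVP//B3LYP-D3(BJ)/def2-SVP in the gas phase. Turning to the product side, the blind forecast of -38.0 kcal/mol for the reaction energy in electronic energy between the separate, relaxed molecules of the two sides at ωB97M-V/def2-TZVP//B3LYP-D3(BJ)/def2-SVP in the gas phase was 12.3 kcal/mol too high.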